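I begin with the drawing. `C[CH2:7][OH:9].CC(C)OC[C:8](C)=[O:5]>>C[CH:7]=[O:9].CC(C)OC[C@H:8](C)[OH:5]` Two neutral molecules stand on the left. In `C[CH2:7][OH:9]`, C7 carries a methyl group, O9, H7 and one other hydrogen, and O9 carries H9. In `C[C:8](=[O:5])COC(C)C`, C8 is a carbonyl carbon: it carries O5 by a double bond, a methyl group and a methylene group. That methylene group leads to an oxygen with an isopropyl group on it. On the right stand `CC=O` and `CC(C)OC[C@H](C)O`.

I compare the two sides. H7 leaves C7 and arrives on C8. H9 leaves O9 and arrives on O5. So H7-C7 and O9-H9 break, and H7-C8 and H9-O5 form. As drawn, C7-O9 gains double-bond character and C8-O5 drops to a single bond. C8 ends with four different groups: the former H7, O5, the methyl group and the methylene group. The oxygen with the isopropyl group keeps all its bonds as drawn.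

The step drawn here, read from left to right, is an uncatalysed transfer of two hydrogens from an alcohol to a carbonyl group.

I fix the terms now: the level is B3LYP-D3(BJ)/def2-SVP in the gas phase, the energies are given in electronic energy and a barrier is counted from the complex of the two partners, unless something else is named. Bond orders are Wiberg bond orders in the IAO basis.

H7 and H9 are the atoms to watch. I look at H7-C8, H9-O5, H7-C7 and O9-H9 here. Once 3% of the stretch of the path in which the bonds change lies behind, the electronic energy at B3LYP-D3(BJ)/def2-SVP in the gas phase has come to 11.8 kcal/mol above the complex of the two partners; H7-C8 measures 1.86 Å (bond order 0.06), H9-O5 measures 1.61 Å (0.11), H7-C7 measures 1.11 Å (0.88), O9-H9 measures 0.98 Å (0.76).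

Where does the transition state lie? The transition state comes at 41% of the stretch of the path in which the bonds change. How high does it stand? The calculation gives a barrier that comes to 30.5 kcal/mol in electronic energy above the complex of the two partners at B3LYP-D3(BJ)/def2-SVP in the gas phase. Beside it I set a barrier that comes to 35.3 kcal/mol in electronic energy above the complex of the two partners at ωB97M-V/def2-TZVP//B3LYP-D3(BJ)/def2-SVP in the gas phase.

How far have the four bonds come at that point? At the transition state the four forming and breaking bonds stand, on average, at 50% of their change in bond order; under 40% counts as early and over 60% as late, so it is central; the per cent of the stretch measures something else, the place on the way. Does any one of H7-C8, H9-O5, H7-C7 and O9-H9 stand apart from the others there? At the transition state, H7-C8, H9-O5, H7-C7 and O9-H9 are about equally far along. Do H7-C7 and O9-H9 change together or one after the other? Along the path H7-C7 and O9-H9 change together. As for the shape, the path runs in one stage.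

Now I turn to C8 and O5, the atoms that take up H7 and H9. Once 95% of the stretch of the path in which the bonds change lies behind, the electronic energy at B3LYP-D3(BJ)/def2-SVP in the gas phase has come to 12.5 kcal/mol above the complex of the two partners; H7-C8 measures 1.10 Å (bond order 0.87), H9-O5 measures 0.98 Å (0.79), H7-C7 measures 1.86 Å (0.06), O9-H9 measures 1.74 Å (0.09). At 95% of that stretch the path is not yet at its end: the energy there lies 8.8 kcal/mol above the minimum at the product end of the path. The step carries a reaction energy that comes to 3.7 kcal/mol in electronic energy between the minima at the two ends of the path at B3LYP-D3(BJ)/def2-SVP in the gas phase.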